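`C[C:7]#[N+:8][CH2-:2].C[CH:4]=[O:6]`

A methyl group sits on C7 of the nitrile ylide `[CH2-][N+]#CC`, and C4 of the aldehyde `CC=O` carries a methyl group and a hydrogen; the whole step as drawn is `C[C:7]#[N+:8][CH2-:2].C[CH:4]=[O:6]>>C[C:7]1=[N:8][CH2:2][O:6][C@H:4]1C`. As drawn, from left to right, this step is a 1,3-dipolar cycloaddition of a nitrile ylide to a carbonyl group.

In the ylide, C7 is triple-bonded to N8, which carries the formal positive charge, and N8 is joined to C2, a methylene end with the formal negative charge. In the aldehyde, C4 is double-bonded to O6. Two bonds form: the new C7-C4 bond links the methyl-bearing end of the ylide to the aldehyde carbon, and the new C2-O6 bond links the methylene end to the aldehyde oxygen. The product `C[C:7]1=[N:8][CH2:2][O:6][C@H:4]1C` is a five-membered ring of C7, N8, C2, O6 and C4, with no formal charges. C4-O6 drops to a single bond, and the triple bond of the ylide is a carbon-nitrogen double bond in the product. C4 is drawn as a stereocentre, with its hydrogen and methyl group.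

The two levels differ in how the energy is computed, not in the structures: the geometries are those of B3LYP-D3(BJ)/def2-SVP; by reaction energy is meant the difference between the separate, relaxed molecules of the two sides; all energies are electronic energies in the gas phase. The reaction energy of this step is -51.4 kcal/mol at B3LYP/def2-SVP, -56.6 kcal/mol at B3LYP-D3(BJ)/def2-SVP: a shift of -5.2 kcal/mol. For this class (51 counted steps), the shift has its median at -7.0 kcal/mol; -8.4 kcal/mol to -4.8 kcal/mol holds eight of ten; among those counted, this step lies inside that span. As to a further step of the class, take 7.0 kcal/mol off its reaction energy at B3LYP/def2-SVP to estimate the one at B3LYP-D3(BJ)/def2-SVP, usually to within 2.2 kcal/mol (how far that span reaches from its median); that margin is on the change of level alone. Applied to this step, the rule turns -51.4 kcal/mol into -58.4 kcal/mol (less 7.0 kcal/mol); at B3LYP-D3(BJ)/def2-SVP the calculation gives -56.6 kcal/mol; the difference, 1.8 kcal/mol, is inside the margin.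

How often such an estimate holds was counted on some computed cases of the class; for further cases it may hold less often.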